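In `CCC[N+:4](=[CH2:3])[B-:8](F)(F)[CH2:9]/[CH:2]=[CH:1]/C>>CCC[N:4]([CH2:3][C@@H:1](C)[CH:2]=[CH2:9])[B:8](F)F`, I see that C1-C3 forms and C9-B8 breaks. As drawn, from left to right, this step is a transfer of the allyl group from boron to the imine carbon within the adduct of an allylborane with an imine, over a ring of six, giving an aminoborane. I read on along the drawing. C2-C9 rises to a double bond. C1-C2 drops to a single bond. N4-C3 drops to a single bond. The formal charges on N4 and B8 are gone in the product. I trace the atoms: C3 to N4, N4 to B8, B8 to C9, C9 to C2, C2 to C1, and C1 back to C3. At the saddle point the reacting atoms form a ring of six, and the ring is a boat.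

Now the open questions. How high is this saddle point? Which number do I call the barrier, when one saddle point can be quoted several ways? How far does it move from one kind of energy to the next? From where do I count it? I take these in turn.

Unless something else is named, an energy here is an electronic energy at ωB97M-V/def2-TZVP on geometries from B3LYP-D3(BJ)/def2-SVP in the gas phase and a barrier is counted from the reactant at its lowest located minimum. I begin with the bare electronic energy, and the calculation gives a barrier of 15.8 kcal/mol above the reactant at its lowest located minimum, in electronic energy at ωB97M-V/def2-TZVP//B3LYP-D3(BJ)/def2-SVP in the gas phase. Now I go through the kinds of energy one by one. Zero-point energy comes in next, and I write down a barrier of 16.0 kcal/mol above the reactant at its lowest located minimum, in electronic energy with zero-point energy at ωB97M-V/def2-TZVP//B3LYP-D3(BJ)/def2-SVP in the gas phase. Then enthalpy, where I have a barrier of 15.2 kcal/mol above the reactant at its lowest located minimum, in enthalpy at ωB97M-V/def2-TZVP//B3LYP-D3(BJ)/def2-SVP in the gas phase.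

The free energy of activation is the difference in free energy between the transition state and the reactant. With harmonic modes I get a barrier of 17.5 kcal/mol above the reactant at its lowest located minimum, in free energy (harmonic, 1 atm) at ωB97M-V/def2-TZVP//B3LYP-D3(BJ)/def2-SVP in the gas phase. Seen on the level of the geometries, going from electronic energy to free energy (harmonic, 1 atm) at B3LYP-D3(BJ)/def2-SVP in the gas phase raises the barrier, counted from the reactant at its lowest located minimum, by 1.7 kcal/mol. I change the standard state and keep the harmonic modes: a barrier of 17.5 kcal/mol above the reactant at its lowest located minimum, in free energy (harmonic, 1 M) at ωB97M-V/def2-TZVP//B3LYP-D3(BJ)/def2-SVP in the gas phase. Now the low modes, and I write down a barrier of 17.0 kcal/mol above the reactant at its lowest located minimum, in free energy (low modes after Grimme, 1 atm) at ωB97M-V/def2-TZVP//B3LYP-D3(BJ)/def2-SVP in the gas phase. I carry this one to the other standard state and arrive at a barrier of 17.0 kcal/mol above the reactant at its lowest located minimum, in free energy (low modes after Grimme, 1 M) at ωB97M-V/def2-TZVP//B3LYP-D3(BJ)/def2-SVP in the gas phase.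

One question is left: the zero of the count. Up to here each barrier starts from the reactant at its lowest located minimum. The minimum at the reactant end of the path is a starting point of its own, and from there I count a barrier of 15.8 kcal/mol above the minimum at the reactant end of the path, in electronic energy at ωB97M-V/def2-TZVP//B3LYP-D3(BJ)/def2-SVP in the gas phase.

Where does the step lead? The step has a -22.3 kcal/mol reaction energy between the minima at the two ends of the path, in electronic energy at B3LYP-D3(BJ)/def2-SVP in the gas phase. The step shows a -24.0 kcal/mol reaction energy between the minima at the two ends of the path, in electronic energy at ωB97M-V/def2-TZVP//B3LYP-D3(BJ)/def2-SVP in the gas phase.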